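In `O=[C:8]=[CH:3]F.C1CC1[CH:7]=[O:1]>>O=[C:8]1[C@H:3](F)[C@H:7](C2CC2)[O:1]1` the new bonds to make are C3-C7 and C8-O1; C3-C8 drops to a single bond, C7-O1 drops to a single bond, and no bond breaks outright. As drawn, from left to right, this step is a [2+2] cycloaddition of a ketene with a carbonyl compound to a beta-lactone. One molecule, `O=[C:8]=[CH:3]F`, is fluoroketene. Its backbone runs from an unlabelled oxygen through C8 to C3. C8 carries two double bonds, one to that oxygen and one to C3, and it bears no hydrogen. C3 bears a fluorine and a hydrogen. The partner, `C1CC1[CH:7]=[O:1]`, is cyclopropanecarbaldehyde. Its aldehyde carbon, C7, bears a hydrogen and a cyclopropyl group and has a double bond to O1. The three-membered carbon ring of that group stays intact as drawn and remains attached to C7. The pairing runs crosswise: C3 of the ketene joins C7 of the aldehyde, and C8 of the ketene joins O1 of the aldehyde. Each molecule brings two atoms to the new ring, C8 and C3 from the ketene, C7 and O1 from the aldehyde. The unlabelled oxygen stays double-bonded to C8 on both sides of the arrow. What is new in the product, `O=[C:8]1[C@H:3](F)[C@H:7](C2CC2)[O:1]1`, is a four-membered ring that runs C8, C3, C7, O1 and back to C8. C8 is now a carbonyl carbon bonded to the ring oxygen O1. C3 now bears fluorine, hydrogen and the bond to C7, and C7 bears hydrogen, the cyclopropyl group and O1. Both C3 and C7 are stereocentres as drawn. Geometries from B3LYP-D3(BJ)/def2-SVP; on them electronic energies in the gas phase, barriers from the separated molecules. Between B3LYP-D3(BJ)/def2-SVP and B3LYP-D3(BJ)/def2-TZVP this step's barrier moves by +3.0 kcal/mol: from 12.7 kcal/mol to 15.7 kcal/mol. That move has a median of +3.0 kcal/mol in its class (357 steps computed alike) and runs from +2.2 kcal/mol to +4.1 kcal/mol in eight of ten: this step lies inside that span. A next step of this class computed alike: its barrier at B3LYP-D3(BJ)/def2-SVP plus the class's median, give or take 1.1 kcal/mol, is what to expect at B3LYP-D3(BJ)/def2-TZVP: it held in eight of ten or more of these steps. For this step the sum is 15.7 kcal/mol and the barrier at B3LYP-D3(BJ)/def2-TZVP 15.7 kcal/mol: 0.0 kcal/mol apart, within the allowance.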